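Here are the bonds we have to make and break in `c1ccc(O[C:9](=[CH2:1])[CH2:2][N:3]=[N+:5]=[N-:6])cc1>>c1ccc(O[C:9]([CH2:1][N:6]=[N+:5]=[N-:3])=[CH2:2])cc1`: N6-C1 forms and N3-C2 breaks. Let us read the rest off the drawing. C9 carries the phenoxy oxygen and stands between two carbons, the methylene end C1 and the carbon C2. On the left, C9 is double-bonded to C1, and C2 holds the chain of three nitrogens through N3. On the right, that same chain hangs on C1 through its other end, N6, with N5 still in the middle. So C9-C1 drops to a single bond and C2-C9 rises to a double bond. The phenyl ring and its oxygen stay as drawn on both sides.

The step drawn here, read from left to right, is a [3,3]-sigmatropic shift of an allylic azide (Winstein rearrangement). The molecules on the two sides of this step are the same, though atoms have changed places: the step is degenerate.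

We take the saddle point and the minima on both sides from optimisations at B3LYP-D3(BJ)/def2-SVP in the gas phase. Every other level we use here is a single-point calculation on those structures. That leaves two questions on the board. How high is the barrier at the geometry's own level? And how far does that number differ when we change the level?

We fix our convention now: the level is B3LYP-D3(BJ)/def2-SVP in the gas phase, the energies are given in electronic energy and a barrier is counted from the reactant at its lowest located minimum, unless something else is named. At the geometry's own level, the calculation gives a barrier of 27.3 kcal/mol at B3LYP-D3(BJ)/def2-SVP in the gas phase, in electronic energy, above the reactant at its lowest located minimum. Beside it stands a 0.0 kcal/mol reaction energy at B3LYP-D3(BJ)/def2-SVP in the gas phase, in electronic energy, between the reactant and the product, each at its lowest located minimum.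

Next we swap the basis set alone. That single point returns a barrier of 23.7 kcal/mol at B3LYP-D3(BJ)/6-31G(d)//B3LYP-D3(BJ)/def2-SVP in the gas phase, in electronic energy, above the reactant at its lowest located minimum. With it comes a 0.0 kcal/mol reaction energy at B3LYP-D3(BJ)/6-31G(d)//B3LYP-D3(BJ)/def2-SVP in the gas phase, in electronic energy, between the reactant and the product, each at its lowest located minimum. Going from B3LYP-D3(BJ)/def2-SVP to B3LYP-D3(BJ)/6-31G(d)//B3LYP-D3(BJ)/def2-SVP, in electronic energy in the gas phase, lowers the barrier, counted from the reactant at its lowest located minimum, by 3.6 kcal/mol.

Then we stay with that basis set and turn to the last level on our board. Its single point returns a barrier of 25.9 kcal/mol at B3LYP/6-31G(d)//B3LYP-D3(BJ)/def2-SVP in the gas phase, in electronic energy, above the reactant at its lowest located minimum. With it comes a 0.0 kcal/mol reaction energy at B3LYP/6-31G(d)//B3LYP-D3(BJ)/def2-SVP in the gas phase, in electronic energy, between the reactant and the product, each at its lowest located minimum. Going from B3LYP-D3(BJ)/def2-SVP to B3LYP/6-31G(d)//B3LYP-D3(BJ)/def2-SVP, in electronic energy in the gas phase, lowers the barrier, counted from the reactant at its lowest located minimum, by 1.4 kcal/mol.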